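`O=c1o[cH:4][cH:9][cH:5][c:2]1Cl.[CH:7]#[CH:8]>>O=C1O[C@@H:4]2[CH:9]=[CH:5][C@@:2]1(Cl)[CH:7]=[CH:8]2`

`O=c1o[cH:4][cH:9][cH:5][c:2]1F.[CH:7]#[CH:8]>>O=C1O[C@H:4]2[CH:9]=[CH:5][C@:2]1(F)[CH:7]=[CH:8]2`

Each of the two reactions drawn here, read from left to right, is a Diels-Alder reaction of a 2-pyrone with an alkyne.

One atom separates the two drawings: the halogen on C2 of the pyrone is chlorine in the chloro member and fluorine in the fluoro member. C2 is a reacting atom, and the changed group sits directly on this carbon, which gains a bond. Everything else in the drawings is shared. The pyrone is a six-membered ring of five carbons and one oxygen. A carbonyl carbon lies between the ring oxygen and C2. From C2 the ring continues through C5 and C9 to C4, which carries a hydrogen and is bonded to the ring oxygen. The partner is acetylene, with C7 and C8 joined by a triple bond. Two bonds form, C2-C7 and C4-C8, and no bond breaks as drawn. C2-C5 and C9-C4 each drop to a single bond, C5-C9 rises to a double bond, and C7-C8 ends as a double bond. Each product is a bicyclic compound with bridgeheads C2 and C4. Three two-atom bridges link them: C5-C9, C7-C8, and the carbonyl carbon with the ring oxygen. The halogen remains on C2.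

The energies at both levels rest on the geometries optimised at B3LYP-D3(BJ)/def2-SVP; the zero of both barriers is the separated molecules; at 1.0 kcal/mol or less a gap counts as too close to call; the barriers are told in electronic energy, in the gas phase.

At B3LYP/def2-SVP the barrier is 25.2 kcal/mol for the chloro member and 24.1 kcal/mol for the fluoro member; the fluoro member's is the lower by 1.1 kcal/mol.

At B3LYP-D3(BJ)/def2-SVP the calculation gives 17.9 kcal/mol for the chloro member and 17.4 kcal/mol for the fluoro member; at 0.5 kcal/mol apart the two are too close to call.

With the change of level the chloro member's barrier moves by -7.3 kcal/mol and the fluoro member's by -6.7 kcal/mol; the fluoro member's barrier less the chloro member's makes a gap of -1.1 kcal/mol before the change and of -0.5 kcal/mol after, a move of 0.6 kcal/mol.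

For the 533 pairs counted in this class, which 315 reactions make up, the median size of a barrier's move is 9.3 kcal/mol, that of a gap's move 0.9 kcal/mol; 2.0 kcal/mol or less holds for eight of ten gaps; the order that is called at B3LYP/def2-SVP, in 329 pairs, stands at B3LYP-D3(BJ)/def2-SVP in 238, is turned round in 6 and is too close to call in 85; this pair is among those counted.

If a further pair of this class is in question, the estimate of the gap at B3LYP-D3(BJ)/def2-SVP is the gap at B3LYP/def2-SVP, to within 2.0 kcal/mol in eight cases of ten; a single barrier is another matter: its median move, 9.3 kcal/mol, is at least twice the gap's, 0.9 kcal/mol; these numbers leave aside how near either level comes to the truth.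

This pair's gap moves by 0.6 kcal/mol, within the 2.0 kcal/mol that eight of ten keep; the fluoro member has the lower barrier at B3LYP/def2-SVP; at B3LYP-D3(BJ)/def2-SVP the two are too close to call.

How often such an estimate holds was counted on some computed cases of the class; for further cases it may hold less often.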